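Which bonds change in the step `C1N2C[C@H:5]2[C@H:6]1[OH:3]>>C(N1C[CH2:5]1)[CH:6]=[O:3]`, and what barrier goes with it?

The hydroxyl group, made up of O3 and H3, sits on C6, which also bears one hydrogen. The other two neighbours of C6 are C5 and a ring methylene bonded to the nitrogen. C5 bears one hydrogen, the nitrogen, C6 and a second methylene. The reactant is a bicyclic amine: a three-membered ring and a four-membered ring share the bond between the nitrogen and C5. The nitrogen is bonded to three carbons, all of them ring atoms, and it carries no hydrogen.

The bonds that change in this step: a carbon-hydrogen bond forms, a carbon-carbon bond breaks, a hydrogen-oxygen bond breaks and a carbon-oxygen single bond becomes a double bond; the members of its class, steps that start from one molecule, drawn from two public data sets and recomputed here, share this pattern. In the steps of one class the same bonds change and the same ones share an atom; the members have at most 10 non-hydrogen atoms.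

H3 is the atom that changes partner: the O3-H3 bond breaks and the C5-H3 bond forms. The C6-C5 bond breaks, which opens the four-membered ring. O3-C6 rises to a double bond. At the saddle point, C5, C6, O3 and H3 form a ring of four atoms. Reactant and product are isomers. The product is an aziridine with a new aldehyde group, whose carbon C6 now bears O3 as a double-bonded oxygen and one hydrogen. C5, with the former H3 on it, is now a methylene of the three-membered ring.

One level throughout, B3LYP-D3(BJ)/def2-SVP, geometries and harmonic frequencies included; 298.15 K, an ideal gas at 1 atm; in this class one molecule passes through the saddle point; each barrier is taken from the minimum at the reactant end of the path. From electronic to Gibbs free energy a barrier adds three changes: zero-point energy, thermal enthalpy, and entropy times minus the temperature. This step has an electronic barrier of 72.6 kcal/mol; in free energy it stands at 67.6 kcal/mol: a correction of -5.0 kcal/mol. Over 191 counted steps of the class: a median correction of -5.2 kcal/mol, -6.4 kcal/mol to -3.9 kcal/mol for four in five; this step's correction lies inside that range. An estimate for a further step of the class: its electronic barrier with 5.2 kcal/mol taken off, give or take 1.3 kcal/mol; at least four counted steps in five bear that out. 72.6 kcal/mol less 5.2 kcal/mol leaves 67.4 kcal/mol; computed: 67.6 kcal/mol; the gap, 0.2 kcal/mol, lies inside the margin.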